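`CO[CH:5]=[C:4]=O.CC[C:3](C)=[C:6]=O>>CC[C@@:3]1(C)[C:4](=O)[C@H:5](OC)[C:6]1=O`

`O=[C:4]=[CH:5]Cl.CC[C:3](C)=[C:6]=O>>CC[C@@:3]1(C)[C:4](=O)[C@H:5](Cl)[C:6]1=O`

The two reactions shown share their class: either one, taken from left to right as drawn, is a [2+2] cycloaddition of two ketenes to a cyclobutane-1,3-dione.

One group separates the two reactions: the methoxy member has a methoxy group on C5, and the chloro member has a chloro group on that carbon. The left-hand side of each reaction holds two separate ketenes. In the first, C5 bears the changed group and a hydrogen and is double-bonded to C4. In the second, C3 bears an ethyl and a methyl group and is double-bonded to C6. The right-hand side of each reaction holds a single molecule, built on a four-membered ring of C3, C4, C5 and C6. In that ring, C4 and C6 are the two carbonyl carbons, and C3 and C5 lie between them. The right-hand side has two bonds that the left-hand side lacks: C5-C6 and C4-C3 form. C5-C4 and C3-C6 each drop to a single bond, so the carbon-carbon double bonds of the two ketenes are gone. The changed group stands directly on C5, an atom whose bonds change: on a ketene carbon on the left-hand side, and on a ring carbon flanked by C4 and C6 on the right-hand side.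

Reactants and products keep their gas-phase structures, and the solvent model is applied to these in a single-point calculation; a difference of 1.0 kcal/mol or less is too close to call; above that, the lower reaction energy is the more negative or less positive one; the four reaction energies are electronic energies, computed at B3LYP-D3(BJ)/def2-SVP; for both members the reaction energy is taken between the separate, relaxed molecules of the two sides, right-hand side less left-hand side. In the gas phase, -36.6 kcal/mol is computed as the reaction energy of the methoxy member, -34.7 kcal/mol as that of the chloro member: a difference of 1.9 kcal/mol, and the methoxy member lies lower. The reaction energies in a conductor-like polarizable continuum model of toluene are -37.9 kcal/mol (the methoxy member) and -36.2 kcal/mol (the chloro member), so that the methoxy member lies 1.7 kcal/mol lower. Run the chloro member's reaction forwards and the methoxy member's backwards, on paper: the energy of that exchange is the chloro member's reaction energy less the methoxy member's. As the medium changes, the methoxy member's reaction energy shifts by -1.3 kcal/mol, the chloro member's by -1.5 kcal/mol: the difference goes from +1.9 kcal/mol to +1.7 kcal/mol, a change of 0.2 kcal/mol. Within the class (31 counted pairs from 32 reactions), a pair's difference changes by a median of 0.1 kcal/mol, against 1.3 kcal/mol for a reaction energy alone, both as sizes; in eight pairs out of ten the change is 0.2 kcal/mol or less; a lower member can be named in the gas phase in 25 pairs: in the conductor-like model of toluene the same member is lower in 24, the other in none, and the call is too close in 1; that count includes this pair. Given a further pair from this class, no correction is applied: the difference in the gas phase is taken over in the conductor-like model of toluene, and eight times out of ten that misses by 0.2 kcal/mol or less; of the 25 ranked pairs the ranking survives in 24; for a single reaction energy the median shift is 1.3 kcal/mol, two times the difference's 0.1 kcal/mol or more; what is measured is the change of medium, not the error of the continuum model. In this pair the difference changes by 0.2 kcal/mol, within the rule's 0.2 kcal/mol; the methoxy member stays the lower member, in the gas phase and in the conductor-like model of toluene.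

How often such an estimate holds was counted on some computed cases of the class; for further cases it may hold less often.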